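The bonds to make and break stand in one line, `[H]/[N:6]=[CH:1]/[C:8](C)=[CH:4]\[NH2:9].C[CH2:5]O>>C/[C:8](=[CH:1]/[NH2:6])[CH:4]([NH2:9])[CH:5](C)O`: C5-C4 and N6-H5 are made, C5-H5 is broken. A class here gathers steps in which the same bonds change; in this step a carbon-carbon bond forms, a hydrogen-nitrogen bond forms, a carbon-hydrogen bond breaks, a carbon-carbon single bond becomes a double bond, a carbon-carbon double bond becomes a single bond and a carbon-nitrogen double bond becomes a single bond; its fellow members are steps that start from two molecules, from a public data set, recomputed here. For the class it counts which bonds change and which of them share an atom, nothing else in the molecules; no member has more than 9 non-hydrogen atoms.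

One molecule is an open chain: the imine nitrogen N6, carrying one hydrogen, is double-bonded to C1, which bears one hydrogen; C1 is joined to C8, which carries a methyl group; C8 is double-bonded to C4, which bears one hydrogen and the amino nitrogen N9. The other molecule is ethanol, in which C5 carries a methyl group, the hydroxyl group and two hydrogens, one of them H5. Along the chain, C1-N6 drops to a single bond, C1-C8 rises to a double bond and C8-C4 drops to a single bond. At the saddle point six named atoms, C5, C4, C8, C1, N6 and H5, form a ring, and N9 lies outside it. The product, `C/[C:8](=[CH:1]/[NH2:6])[CH:4]([NH2:9])[CH:5](C)O`, has a new carbon-carbon bond between C4 and C5. C4 now bears N9, one hydrogen and C5; C5 now bears a methyl group, the hydroxyl group and one hydrogen; N6 is now an amino group with two hydrogens on C1.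

Geometries from B3LYP-D3(BJ)/def2-SVP; on them electronic energies in the gas phase, barriers from the separated molecules. 46.4 kcal/mol at B3LYP-D3(BJ)/def2-SVP, 53.3 kcal/mol at ωB97M-V/def2-TZVP: this step's barrier moves by +6.9 kcal/mol between the two. For that change the class's median is +7.4 kcal/mol over 51 steps computed alike; eight of ten lie between +6.2 kcal/mol and +9.9 kcal/mol; this step lies inside that span. For a next step of this class computed alike, add the class's median to its barrier at B3LYP-D3(BJ)/def2-SVP and allow 2.5 kcal/mol either way for the barrier at ωB97M-V/def2-TZVP: eight of ten or more of the counted steps lay inside. Taken as it is, this step's barrier at B3LYP-D3(BJ)/def2-SVP misses the one at ωB97M-V/def2-TZVP by 6.9 kcal/mol; once the median is added the distance is 0.5 kcal/mol (the sum: 53.8 kcal/mol): within the allowance. This step is itself among the 51 steps counted.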